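Take the step `C1C[C:9](=[O+:3][O-:6])C1.FC(F)C[OH:5]>>FC(F)C[O:5][C:9]1([O:3][OH:6])CCC1` and start with the bonds: C9-O5 has to form, O6-H5 has to form, and O5-H5 has to break. The step drawn here, read from left to right, is an addition of the O-H bond of a single water or alcohol molecule across a carbonyl oxide, computed in the gas phase. Now meet the two molecules: partner A is `[O-:6][O+:3]=[C:9]1CCC1`, which bears O3, O6 and C9, and partner B is `[OH:5]CC(F)F`, which bears O5 and H5.

What do you see on partner A? The ring has four carbons. C9 is one of them, and it is drawn with a double bond to O3; O3 carries the formal plus charge, and O6, bonded to O3, the formal minus. In the product, C9-O3 drops to a single bond. And on partner B? O5 carries H5 on one side and a methylene carbon on the other, and the next carbon along bears two fluorines. So H5 moves from O5 to O6, and O5 ends up on C9.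

You have several questions now. How long are these bonds at the saddle point? Does one of them run ahead of the others? Which partner gives electrons?

Look at the saddle point: the optimised structure has lengths of 2.09 Å for C9-O5 and 1.32 Å for O6-H5 and 1.14 Å for O5-H5 at the transition state. And H5, caught between O5 and O6? O5-H5 at the transition state, 1.14 Å, is shorter than O6-H5, 1.32 Å, and along the path O6-H5 and O5-H5 change together. To judge how far each bond has come, you need a convention: by bond order is meant the Wiberg bond order in the IAO basis, by charge the IAO charge, at B3LYP-D3(BJ)/def2-SVP. Does one bond run ahead? C9-O5, O6-H5 and O5-H5 are about equally far along at the transition state, and the three forming and breaking bonds have made 29% of their change in bond order on average at the transition state. Where does that place the saddle point on the path? The transition state is early, and the path runs in one stage. What about C9-O3, drawn double in partner A? At the saddle point you find a C9-O3 bond order of 1.38 at the transition state.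

Which partner gives electrons, then? Partner A has given up 0.04 e of charge at the transition state, and partner B has taken up 0.04 e of charge at the transition state. The frontier orbitals speak to that question too: the gap from the HOMO of partner A to the LUMO of partner B at B3LYP-D3(BJ)/def2-SVP, 7.4 eV, is larger than the gap from the HOMO of partner B to the LUMO of partner A at B3LYP-D3(BJ)/def2-SVP, 6.1 eV.

Now the energies: here the level is ωB97M-V/def2-TZVP//B3LYP-D3(BJ)/def2-SVP in the gas phase, energies are told in electronic energy and a barrier is measured from the separated molecules, save where something else is named. What does it cost to bend each partner into shape? The electronic distortion energy of partner A at B3LYP-D3(BJ)/def2-SVP in the gas phase, 11.6 kcal/mol, is smaller than that of partner B, 15.5 kcal/mol. Next comes an electronic interaction energy of -40.5 kcal/mol between the two distorted partners at the transition state at B3LYP-D3(BJ)/def2-SVP in the gas phase.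

How high is the climb? The calculation gives a barrier of -8.4 kcal/mol at ωB97M-V/def2-TZVP//B3LYP-D3(BJ)/def2-SVP in the gas phase, in electronic energy, above the separated molecules. Beside it stands a barrier of 8.9 kcal/mol at ωB97M-V/def2-TZVP//B3LYP-D3(BJ)/def2-SVP in the gas phase, in electronic energy, above the complex of the two partners. The minus sign means that the saddle point lies below the separated molecules, which first bind to a complex 17.3 kcal/mol below them. Where does the step end? At `OOC1(OCC(F)F)CCC1`, with a -50.2 kcal/mol reaction energy at ωB97M-V/def2-TZVP//B3LYP-D3(BJ)/def2-SVP in the gas phase, in electronic energy, between the separate, relaxed molecules of the two sides.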